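`CC(C)/[CH:6]=[S+:9]/[O-:4].C[C:3]#[C:5]c1ccco1`

The ring of five atoms in which the bonds change runs C6, S9, O4, C5, C3 and back to C6. The whole reaction, with those atoms labelled, is `CC(C)/[CH:6]=[S+:9]/[O-:4].C[C:3]#[C:5]c1ccco1>>CC(C)[C@@H:6]1[S:9][O:4][C:5](c2ccco2)=[C:3]1C`.

The sulfur compound `CC(C)/[CH:6]=[S+:9]/[O-:4]` brings three of the ring atoms: C6, S9 and O4. C6 carries one hydrogen and an isopropyl group and is double-bonded to S9. S9 has a formal positive charge and is also bonded to O4, which has a formal negative charge. As drawn, the isopropyl group and O4 stand trans across the carbon-sulfur double bond, and the hydrogen on C6 stands on the same side as O4.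

The second molecule, `C[C:3]#[C:5]c1ccco1`, brings the other two ring atoms, C3 and C5, which are joined by a triple bond. C3 bears a methyl group. C5 bears a furan ring, attached through the furan carbon next to the furan oxygen. None of the furan atoms is in the five-membered ring, and the furan is drawn the same way on both sides of the reaction.

In this one step, the new bond C6-C3 forms and the new bond O4-C5 forms. C6-S9 drops to a single bond, and C3-C5 drops to a double bond.

The product is `CC(C)[C@@H:6]1[S:9][O:4][C:5](c2ccco2)=[C:3]1C`, a neutral five-membered ring with sulfur and oxygen as neighbours and one carbon-carbon double bond. Going round it, C6 still holds its hydrogen and its isopropyl group and is now a stereocentre, bonded to both S9 and C3. C3 still holds the methyl group, and C5 still holds the furan ring and is now bonded to O4. The methyl group and the furan ring therefore stand on the two ends of the ring double bond, with the furan on the carbon that bears oxygen.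

For this reaction's class there is a card, counted over 39 reactions that we computed ourselves; as drawn, each is a 1,3-dipolar cycloaddition of a sulfine (a thiocarbonyl oxide) to an alkyne, and each has a path that joins its two ends; all of them pair a thiocarbonyl S-oxide with an internal alkyne, and vary in the group trans to the oxygen on the thiocarbonyl S-oxide's hydrogen-bearing carbon and in the group on the triple bond across from the methyl group. The level is ωB97M-V/def2-TZVP//B3LYP-D3(BJ)/def2-SVP in the gas phase, the energies are electronic, and a barrier counts from the separated molecules. From 17.9 kcal/mol to 24.1 kcal/mol run the middle eight tenths of the card's barriers; the median of all is 21.2 kcal/mol. With each member left out in turn, the median of the others misses its barrier by 2.0 kcal/mol on the mean and comes within two kcal/mol for 49% of them. Made without this reaction, the estimate is 21.2 kcal/mol. Its calculated barrier is 24.1 kcal/mol. This barrier lies at the upper edge of the span in which eight of ten of the card's barriers lie. At 2.9 kcal/mol too low, the estimate's miss is larger than the card's mean error of 2.0 kcal/mol. At the saddle point, for C6-C3 the card's middle eight tenths run from 2.16 Å to 2.31 Å, the card's estimate is 2.28 Å, the calculated length 2.13 Å; for O4-C5 the card's middle eight tenths run from 2.09 Å to 2.28 Å, the card's estimate is 2.20 Å, the calculated length 2.40 Å. By how far its bonds have changed, this is an early transition state.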